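I have this step, `CO[C:8]1=[N:3][C@H:6](c2ccc(F)cc2)[CH2:4]1>>CO[C:8](/[N:3]=[CH:6]/c1ccc(F)cc1)=[CH2:4]`: which bonds change, and how high is its barrier?

Start with the groups on the ring of the reactant, `CO[C:8]1=[N:3][C@H:6](c2ccc(F)cc2)[CH2:4]1`, and leave the energies aside for now. It is a four-membered ring of three carbons and one nitrogen. C8 carries a methoxy group and a double bond to N3. N3 bears no substituent of its own and links on to C6. C6 carries one hydrogen and a para-fluorophenyl group, and as drawn it is the stereocentre of the ring. C4 is a methylene group, with two hydrogens, standing between C6 and C8. The two substituted carbons, C6 and C8, are therefore both neighbours of N3 and of C4.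

Now look at the product, `[CH2:4]=[C:8](/[N:3]=[CH:6]/c1ccc(F)cc1)OC`. There is no ring here: C4 is joined to C8, C8 to N3 and N3 to C6, an open chain of four atoms with a double bond at each end and a single bond in the middle.

Compare the two drawings bond by bond. C4-C6, the ring bond opposite the drawn double bond, breaks. That is the one bond lost in the step, and no new connection between atoms appears. C4-C8 rises to a double bond, so the methylene carbon becomes the end of the chain. N3-C6 rises to a double bond, and C8-N3 drops to a single bond. C6 now carries its hydrogen and its aryl group on a double-bonded carbon, so the stereocentre of the reactant is gone. The methoxy group stays on C8 and the para-fluorophenyl group stays on C6 from one end of the step to the other.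

What remains is the height of the barrier to this ring opening.

Each number in a solvent rests on single points at the gas-phase geometries, in electronic energy at B3LYP-D3(BJ)/def2-SVP, and is set against the gas phase; the barrier is counted from the minimum at the reactant end of the path; up to 0.5 kcal/mol counts as about the same.

For this ring opening the calculation finds a barrier of 28.2 kcal/mol in the gas phase.

For acetonitrile, the conductor-like model raises the barrier by 0.7 kcal/mol; SMD raises it by 1.6 kcal/mol.

For toluene, the conductor-like model raises the barrier by 0.4 kcal/mol; SMD raises it by 1.0 kcal/mol: the first counts as about the same as in the gas phase.

Between the two solvents in the conductor-like model the barrier differs by 0.3 kcal/mol, which counts as about the same.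

By charge is meant the IAO charge.

The labelled atoms, as drawn, are the four ring atoms C4, C6, C8 and N3: C4-C6 breaks, C4-C8 and N3-C6 rise to double bonds, and C8-N3 drops to a single bond.

At the transition state the labelled atoms bear 0.12 e more charge, signs aside, than at the reactant end of the path.

In every 100 steps computed alike whose labelled atoms bear over 0.10 e more charge, signs aside, at the transition state, acetonitrile in the conductor-like model lowers the barrier in 62, raises it in 17 and leaves it about the same in 21: this step belongs to the 17 with the higher barrier; in SMD acetonitrile raises this step's barrier.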